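Two molecules meet in this step, and their frontier orbitals are the place to start: partner A is `O=CC[Se:5]CC=O`, which bears Se5, and partner B is `[O:1]=[C:2]([O:8][OH:7])c1ccc(Cl)cc1`, which bears O1, C2, O7, O8 and H7. For all that comes, unless the sentence names something else, read every energy as electronic energy at ωB97M-V/def2-TZVP on geometries from B3LYP-D3(BJ)/def2-SVP in the gas phase and every barrier as measured from the separated molecules. The filled levels come out as the HOMO of partner A at -6.1 eV at B3LYP-D3(BJ)/def2-SVP and the HOMO of partner B at -7.3 eV at B3LYP-D3(BJ)/def2-SVP. The empty levels come out as the LUMO of partner A at -1.2 eV at B3LYP-D3(BJ)/def2-SVP and the LUMO of partner B at -2.1 eV at B3LYP-D3(BJ)/def2-SVP. Which pairing of a filled level with an empty one lies closer? The gap from the HOMO of partner B to the LUMO of partner A at B3LYP-D3(BJ)/def2-SVP, 6.1 eV, is larger than the gap from the HOMO of partner A to the LUMO of partner B at B3LYP-D3(BJ)/def2-SVP, 4.0 eV.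

Drawn in full, the step reads `O=CC[Se:5]CC=O.Clc1ccc([C:2](=[O:1])[O:8][OH:7])cc1>>O=CC[Se:5](CC=O)=[O:7].Clc1ccc([C:2]([OH:1])=[O:8])cc1`. As drawn, from left to right, this step is an oxidation of a selenide to the selenoxide by a peracid.

Which bonds have to change? The new Se5-O7 bond forms, and the O7-O8 bond breaks. H7 moves across: the O7-H7 bond breaks and the new H7-O1 bond forms. C2 stays bonded to both of its oxygens and to a benzene ring with chlorine in the para position; C2-O1 drops to a single bond and O8-C2 rises to a double bond. Se5 carries two identical arms, each a methylene group ending in an aldehyde group. None of these groups sits on O7, the atom that is handed over.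

What does the saddle point look like? The optimised structure has Se5-O7 at 2.28 Å and H7-O1 at 1.70 Å and O7-H7 at 1.00 Å and O7-O8 at 1.79 Å at the transition state.

How far has each bond come by then? Charges are IAO charges and bond orders are Wiberg bond orders in the IAO basis, at B3LYP-D3(BJ)/def2-SVP. Se5-O7 has covered 36% of the way to its product bond order at the transition state, and O7-O8 has covered 44% of the way to its product bond order. H7-O1 has covered 14% of the way to its product bond order, and O7-H7 has covered 5% of the way to its product bond order. On average the four forming and breaking bonds stand at 25% of their change in bond order.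

In what sequence do the bonds move? Along the path Se5-O7 changes before H7-O1, and along the path O7-H7 lags behind O7-O8. Along the path H7-O1 and O7-H7 change together. The path has a single stage, and this is an early transition state.

Which way has charge travelled at this point? Partner A has given up 0.42 e of charge at the transition state. The selenium atom carries 0.21 e on Se5 at the reactant end of the path, then 0.51 e on Se5 at the transition state.

How high is the climb to this structure? In the calculation, the barrier in electronic energy above the separated molecules in the gas phase, always with the saddle point and the minima on both sides as optimised at B3LYP-D3(BJ)/def2-SVP, comes to 5.4 kcal/mol at B3LYP-D3(BJ)/def2-SVP, 8.7 kcal/mol at B3LYP/6-31G(d), 8.4 kcal/mol at PBE0-D3(BJ)/def2-SVP, 16.4 kcal/mol at ωB97X-D/def2-TZVP and 15.9 kcal/mol at ωB97M-V/def2-TZVP.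

What does it cost to bend each partner into shape, and what comes back from their contact? The 4.8 kcal/mol of electronic energy to distort partner A, the 22.6 kcal/mol of electronic energy to distort partner B and the electronic interaction energy of -22.0 kcal/mol between them add up to the barrier of 5.4 kcal/mol in electronic energy above the separated molecules at B3LYP-D3(BJ)/def2-SVP in the gas phase.

Where does the step end? It closes with a reaction energy that comes to -25.2 kcal/mol between the separate, relaxed molecules of the two sides, in electronic energy at ωB97M-V/def2-TZVP//B3LYP-D3(BJ)/def2-SVP in the gas phase.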